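`COC(=O)[C:3]1=[C:8](c2ccccc2OC)[O:5][C:1](=[O:6])[C:9]1=[O:4]`

The bonds to be made and broken at C1, O5 and C9 stand in the drawn reaction: `COC(=O)[C:3]1=[C:8](c2ccccc2OC)[O:5][C:1](=[O:6])[C:9]1=[O:4]>>COC(=O)[C:3]([C:8](c1ccccc1OC)=[O:5])=[C:9]=[O:4].[C-:1]#[O+:6]`. As drawn, from left to right, this step is a loss of carbon monoxide from a furan-2,3-dione to an alpha-oxoketene. The reactant, `COC(=O)[C:3]1=[C:8](c2ccccc2OC)[O:5][C:1](=[O:6])[C:9]1=[O:4]`, is one five-membered ring of four carbon atoms and one oxygen atom. Going round it, C3 is double-bonded to C8, C8 is bonded to the ring oxygen O5, O5 to C1, C1 to C9, and C9 back to C3. C1 carries O6 as a carbonyl oxygen, and C9 carries O4 as a ketone oxygen, which puts two adjacent carbonyl carbons in the ring. C3 bears a methyl ester group, joined through the ester's carbonyl carbon. C8 bears a phenyl ring with a methoxy group on the position next to the point of attachment. Two bonds break, O5-C1 and C1-C9, and both belong to C1. No new bond joins atoms that stood apart in the reactant. C1 leaves with O6 as carbon monoxide, `[C-:1]#[O+:6]`: C1-O6 rises to a triple bond, with a formal negative charge on C1 and a formal positive charge on O6. The remaining atoms make up the open-chain product `COC(=O)[C:3](=[C:9]=[O:4])[C:8](=[O:5])c1ccccc1OC`. C9-C3 rises to a double bond, C3-C8 drops to a single bond, and O5-C8 rises to a double bond. C9 has two neighbours in the product, C3 and O4, and stands at the centre of the ketene unit. O5 is a ketone oxygen on C8, and C3 has three carbon neighbours: C9, C8 and the ester's carbonyl carbon. All energies are electronic energies in the gas phase; only the level of the energy changes: the geometries are those of B3LYP-D3(BJ)/def2-SVP; reaction energies are differences between the separate, relaxed molecules of the two sides. This step's reaction energy is 17.9 kcal/mol at B3LYP/def2-SVP and 21.0 kcal/mol at B3LYP-D3(BJ)/def2-SVP, a shift of +3.1 kcal/mol. Over 350 counted steps of this class, the same change of level shifts the reaction energy by +3.0 kcal/mol in the median, by +2.6 kcal/mol to +3.2 kcal/mol in eight of ten; this step, one of those counted, lies inside that span. On a further step of the class, add 3.0 kcal/mol to its reaction energy at B3LYP/def2-SVP to estimate the one at B3LYP-D3(BJ)/def2-SVP, give or take 0.4 kcal/mol, as far as that span reaches from the median; what the margin covers is the shift's spread among the counted steps, not the error of either level. Worked on this step, 17.9 kcal/mol plus 3.0 kcal/mol makes 20.9 kcal/mol; the value computed at B3LYP-D3(BJ)/def2-SVP is 21.0 kcal/mol, a gap of 0.1 kcal/mol, inside the margin. This step's reaction energy is better taken from ωB97M-V/def2-TZVP, which on the same geometries gives +12.5 kcal/mol.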